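Notes to self on one cycloaddition, read from the drawings. The dipole is `[CH2:2]=[N+:7]([O-:3])C(C)(C)C`: N7 carries a tert-butyl group, a formal positive charge and a double bond to the methylene carbon C2, while O3 on N7 carries the negative charge. The other partner is `[CH:8]#[C:9]C`: C9 bears a methyl group, C8 bears only a hydrogen. The product `C[C:9]1=[CH:8][O:3][N:7](C(C)(C)C)[CH2:2]1` is a five-membered ring. C2-C9 forms and O3-C8 forms, C2-N7 drops to a single bond, C8-C9 drops from a triple to a double bond, and the formal charges are gone. So the methyl-bearing carbon ends up next to C2 and the hydrogen-bearing carbon next to O3.

What would one expect for the energies? The forecaster reasoned that pairing C2 with the methyl-bearing carbon should cost something compared with the other orientation. It thought that the tert-butyl group would mainly orient the approach. The forecaster argued that the linear alkyne would have to bend on the way up, so the climb should be somewhat harder than with an activated alkene. For the reaction energy, the forecaster reasoned that trading pi bonds for two sigma bonds should release a lot of energy, though it thought that the ring would take some of that back.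

Convention for what comes next: energies are given in electronic energy at ωB97M-V/def2-TZVP//B3LYP-D3(BJ)/def2-SVP in the gas phase, unless something else is named, and a barrier is counted from the separated molecules. For the saddle point, whose reacting atoms form a ring of five atoms, the calculation gives a barrier in electronic energy above the separated molecules at ωB97M-V/def2-TZVP//B3LYP-D3(BJ)/def2-SVP in the gas phase that comes to 16.2 kcal/mol. On that height, the blind forecast of 19.0 kcal/mol for the barrier in electronic energy above the separated molecules at ωB97M-V/def2-TZVP//B3LYP-D3(BJ)/def2-SVP in the gas phase lies 2.8 kcal/mol over the calculated value. The product side comes out with a -47.1 kcal/mol reaction energy in electronic energy between the separate, relaxed molecules of the two sides at ωB97M-V/def2-TZVP//B3LYP-D3(BJ)/def2-SVP in the gas phase. The blind forecast of -42.0 kcal/mol for the reaction energy in electronic energy between the separate, relaxed molecules of the two sides at ωB97M-V/def2-TZVP//B3LYP-D3(BJ)/def2-SVP in the gas phase lies 5.1 kcal/mol over the calculated value.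

Now the starting point of the count. The two partners form a complex on their way in, and counting from it the same saddle point has a barrier in electronic energy above the complex of the two partners at ωB97M-V/def2-TZVP//B3LYP-D3(BJ)/def2-SVP in the gas phase that comes to 21.5 kcal/mol. For the geometry's own level, counted from the complex of the two partners the barrier in electronic energy at B3LYP-D3(BJ)/def2-SVP in the gas phase is 7.1 kcal/mol higher than counted from the separated molecules. Keep basis-set superposition in mind: with a double-zeta basis, partners that sit close use each other's basis functions, so the complex and the saddle point both come out a few kcal/mol too low relative to the separated molecules.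

Next, other levels on the same geometries: on the geometries optimised at B3LYP-D3(BJ)/def2-SVP, the saddle point's and those of the minima on both sides, the barrier in electronic energy above the separated molecules in the gas phase comes to 11.3 kcal/mol at B3LYP-D3(BJ)/def2-SVP, 10.5 kcal/mol at B3LYP-D3(BJ)/6-31G(d), 13.5 kcal/mol at PBE0-D3(BJ)/def2-TZVP and 16.2 kcal/mol at ωB97M-V/def2-TZVP. As shifts against the geometry's own level, going from B3LYP-D3(BJ)/def2-SVP to B3LYP-D3(BJ)/6-31G(d)//B3LYP-D3(BJ)/def2-SVP, in electronic energy in the gas phase, moves the barrier, counted from the separated molecules, by 0.8 kcal/mol, which counts as about the same. Likewise, going from B3LYP-D3(BJ)/def2-SVP to PBE0-D3(BJ)/def2-TZVP//B3LYP-D3(BJ)/def2-SVP, in electronic energy in the gas phase, raises the barrier, counted from the separated molecules, by 2.2 kcal/mol.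

The continuum solvents close the notes. For toluene, going from the gas phase to a conductor-like polarizable continuum model of toluene at B3LYP-D3(BJ)/def2-SVP, in electronic energy, raises the barrier, counted from the separated molecules, by 1.8 kcal/mol, and going from the gas phase to the SMD (solvation model based on density) continuum model of toluene at B3LYP-D3(BJ)/def2-SVP, in electronic energy, raises the barrier, counted from the separated molecules, by 1.5 kcal/mol. For acetonitrile, going from the gas phase to a conductor-like polarizable continuum model of acetonitrile at B3LYP-D3(BJ)/def2-SVP, in electronic energy, raises the barrier, counted from the separated molecules, by 3.3 kcal/mol, and going from the gas phase to the SMD (solvation model based on density) continuum model of acetonitrile at B3LYP-D3(BJ)/def2-SVP, in electronic energy, raises the barrier, counted from the separated molecules, by 2.5 kcal/mol.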